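The bonds to make and break can be read straight off the drawn reaction, `[H]/N=[C:5](/C)[O:6][C:1](=C)[OH:2]>>[H]/N=[C:5](/C)[OH:2].C=[C:1]=[O:6]`: C5-O2 forms, while C5-O6 and C1-O2 break. A class means here the same pattern of bonds that form, break or change their order, between the same elements; its members are steps of two public data sets, computed anew.

The starting material is one open-chain molecule in which a single oxygen, O6, bridges two carbons. On one side of that bridge stands C5, which carries a methyl group and a double bond to a nitrogen bearing one hydrogen. On the other side stands C1, which carries a methylene end through a double bond and also the hydroxyl oxygen O2 with its hydrogen. As drawn, O2 is bonded to C1 alone and has no bond to C5. The methyl group on C5 and the methylene end on C1 take no part in the bond changes. No hydrogen changes its atom in this step: the hydrogen on O2 stays on O2, and the hydrogen on nitrogen stays on nitrogen. The atoms that do the work are C5, O6, C1 and O2, and at the saddle point they form a ring of four atoms.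

One molecule goes in and two come out. C5 now bears O2 as a hydroxyl group beside its methyl group and its double bond to nitrogen, which makes the imidic acid. C1-O6 rises to a double bond, and C1, doubly bonded on both sides, is the central carbon of ketene.

The geometries come from B3LYP-D3(BJ)/def2-SVP; the barriers, electronic energies in the gas phase, count from the minimum at the reactant end of the path. At M06-2X/def2-TZVP this step's barrier is 55.6 kcal/mol, at ωB97M-V/def2-TZVP 52.3 kcal/mol: a move by -3.3 kcal/mol. Its class, 112 steps computed alike, has a median of -3.6 kcal/mol for that change, with eight of ten from -5.0 kcal/mol to -2.8 kcal/mol: this step lies inside that span. In eight of ten or more of these steps the class's median, added to the barrier at M06-2X/def2-TZVP, gave the barrier at ωB97M-V/def2-TZVP to within 1.4 kcal/mol: on a next step of the class computed alike allow for that much. For this step the sum is 52.0 kcal/mol and the barrier at ωB97M-V/def2-TZVP 52.3 kcal/mol: 0.3 kcal/mol apart, within the allowance; with nothing added the two barriers lie 3.3 kcal/mol apart; this step is itself among the 112 steps counted.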